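`[CH2:7]=[CH2:1].N[CH:4](N)[CH3:6]`

Four bonds to hydrogen, H6-C6, H4-C4, C1-H6 and C7-H4, are the ones to break and make in `[CH2:7]=[CH2:1].N[CH:4](N)[CH3:6]>>[CH3:1][CH3:7].N[C:4](N)=[CH2:6]`. In this step two carbon-hydrogen bonds form, two carbon-hydrogen bonds break, a carbon-carbon single bond becomes a double bond and a carbon-carbon double bond becomes a single bond; the steps of its class, steps that start from two molecules, taken from a public data set and computed anew, all share this pattern of bonds between the same elements. Membership goes by the changing bonds and by which of them share an atom, not by what else the molecules bear; the largest member has 10 non-hydrogen atoms.

What are the two molecules? One is ethene, with C7 and C1 joined by the double bond and two hydrogens on each carbon. The other is an ethane with two amino groups on C4. C4 also bears H4 and is bonded to C6, the methyl carbon that bears H6.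

Which hydrogen ends on which carbon? H6-C6 breaks and C1-H6 forms, which places H6 on C1. H4-C4 breaks and C7-H4 forms, which places H4 on C7. The two amino groups on C4 are the only substituents at the reacting atoms; C1, C7 and C6 bear hydrogens alone.

What closes at the saddle point? There the reacting atoms form a ring of six atoms, in the order C1, H6, C6, C4, H4, C7.

What is new in the products? C1-C7 drops to a single bond, which gives ethane. C4-C6 rises to a double bond, which gives an ethene with both amino groups on C4 and with C6 as a methylene end.

B3LYP-D3(BJ)/def2-SVP, gas phase, for energies, geometries and harmonic frequencies alike; in this class two molecules meet at the saddle point, and both barriers count from the separated molecules. At absolute zero the vibrations still hold energy, the zero-point energy; its change up to the saddle point corrects the electronic barrier. -3.3 kcal/mol: that is the correction of this step, whose barrier is 41.6 kcal/mol in electronic energy and 38.3 kcal/mol with zero-point energy. Counted over 74 of the class's steps, the correction has a median of -3.3 kcal/mol; the middle four fifths reach from -4.0 kcal/mol to -2.7 kcal/mol; the step told here lies inside that range. With 3.3 kcal/mol taken off, the electronic barrier met the barrier with zero-point energy within 0.7 kcal/mol in at least four of five counted steps; the same serves for a further step of the class. Applied here the rule yields 38.3 kcal/mol, the calculation 38.3 kcal/mol; that leaves 0.0 kcal/mol, which is inside the margin.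

How often such an estimate holds was counted on some computed cases of the class; for further cases it may hold less often.

This step's electronic barrier is better taken from ωB97M-V/def2-TZVP, which on the same geometries gives 51.9 kcal/mol.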